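Question: for the loss of carbon dioxide from `NOC(=O)OC(N)=O`, how high is the barrier, what does the transition state look like, and how did a forecast made from the structures alone compare with the calculation?

The forecaster could see the drawn reactant, the two products `O=C=O` and `NOC(N)=O`, and the list of bonds that change. It could see no energy, no length and no bond order. The labelled reaction is `N[O:9][C:7](=O)[O:8][C:2](N)=O>>O=[C:7]=[O:8].N[O:9][C:2](N)=O`. Read off the drawing, O9 carries an amino group and is bonded to C7. C7 is bonded to the bridging oxygen O8, and O8 is bonded to C2, the carbon that bears its own amino group and a carbonyl oxygen. In the step C2-O9 forms, C2-O8 breaks and C7-O9 breaks. The atoms C2, O8, C7 and O9 then make up the ring of four atoms at the transition state.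

The forecaster reasoned that a four-centre arrangement of this kind would be costly. It thought that O9 would be a mediocre nucleophile, since its lone pairs should be pulled on by the neighbouring nitrogen and by the carbonyl group it leaves. The forecaster judged that C2 would be a poor electrophile because the amino group on it should donate into the carbamoyl carbonyl. It reasoned that the departing fragment would be a good leaving group, but that the geometric constraint of the small ring should keep the barrier up. The forecaster pictured a transition state roughly midway along the path. It expected the forming bond to be still long there and the breaking bond from C7 to O9 to be stretched yet unsevered, since the loss of carbon dioxide should be complete only once the new bond has partly formed.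

Now the calculation, beginning with the geometry. The optimised saddle point has a single imaginary frequency of 420i cm-1. In it the calculation finds C2-O9 measuring 1.86 Å at the transition state, against C2-O9 measuring 1.36 Å at the product end of the path. On this length, the blind forecast of 1.95 Å for C2-O9 at the transition state came out 0.09 Å too long, which counts as a hit. The bond that ties O9 to the departing carbon comes next: the path starts with C7-O9 measuring 1.34 Å at the reactant end of the path and reaches C7-O9 measuring 1.52 Å at the transition state. The forecast of 1.78 Å for C7-O9 came out 0.26 Å too long. The third bond of the ring goes from C2-O8 measuring 1.40 Å at the reactant end of the path to C2-O8 measuring 1.97 Å at the transition state.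

How far have the bonds come at that point? A convention is needed here: by bond order is meant the Wiberg bond order in the IAO basis, by charge the IAO charge, at B3LYP-D3(BJ)/def2-SVP. Bond by bond, C2-O9 has covered 33% of the way to its product bond order at the transition state, C2-O8 has covered 69% of the way to its product bond order and C7-O9 has covered 36% of the way to its product bond order. The fourth bond of the ring appears as C7-O8 with a bond order of 1.40. On average the three forming and breaking bonds stand at 46% of their change in bond order. As to where the saddle point lies on the path, the blind forecast that the transition state would be central holds: the transition state is central.

There remains the height. For the energies, barriers are counted from the minimum at the reactant end of the path; unless something else is named they are given in electronic energy, in the gas phase, at ωB97M-V/def2-TZVP//B3LYP-D3(BJ)/def2-SVP. The step as a whole has a reaction energy of -16.5 kcal/mol in electronic energy between the minima at the two ends of the path at ωB97M-V/def2-TZVP//B3LYP-D3(BJ)/def2-SVP in the gas phase. Two further functionals give a barrier of 36.8 kcal/mol in electronic energy above the minimum at the reactant end of the path at B3LYP-D3(BJ)/def2-SVP in the gas phase and a barrier of 42.2 kcal/mol in electronic energy above the minimum at the reactant end of the path at M06-2X/def2-TZVP//B3LYP-D3(BJ)/def2-SVP in the gas phase. The answer to the question of height is a barrier of 39.4 kcal/mol in electronic energy above the minimum at the reactant end of the path at ωB97M-V/def2-TZVP//B3LYP-D3(BJ)/def2-SVP in the gas phase. For this quantity, the blind forecast of 38.0 kcal/mol for the barrier in electronic energy above the minimum at the reactant end of the path at ωB97M-V/def2-TZVP//B3LYP-D3(BJ)/def2-SVP in the gas phase came out 1.4 kcal/mol too low, which counts as a hit.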